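In `Brc1ccc([C:9]#[N+:1][N-:3][C:5]2=[C:6]([CH3:4])CCC2)cc1>>Brc1ccc(/[CH:9]=[N:1]/[N:3]=[C:5]2/CCC[C:6]2=[CH2:4])cc1`, how does one hydrogen pass between its two carbons? The step drawn here, read from left to right, is a [1,6] shift of hydrogen from a methyl group, cis to the dipole on the far carbon of the vinyl group, to the nitrile carbon of an N-vinyl nitrile imine, giving an azine. This shift is one of two rival steps of this nitrile imine, and this calculation does not show it to beat the other, ring closure to a 4H-pyrazole.

The left-hand structure holds a five-membered ring with a double bond between C5 and C6. C5 bears N3, which carries the formal negative charge and is joined to N1. N1 carries the formal positive charge and a triple bond to C9, and C9 bears a bromophenyl ring. C6 bears the methyl carbon C4, which holds H4. Two bonds to hydrogen change as drawn: H4-C9 forms and H4-C4 breaks. The chain between these two carbons is redrawn in the same step: C4-C6 rises to a double bond, C6-C5 drops to a single bond, C5-N3 rises to a double bond, and N1-C9 goes from triple to double. The product keeps the five-membered ring and gains a methylene end on C6.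

How long are the two bonds to H4 at the saddle point, and how far has each come? The optimised structure, with a single imaginary frequency of 1338i cm-1, has lengths of 1.38 Å for H4-C9 and 1.35 Å for H4-C4 at the transition state. The reference values at the two ends are H4-C4 measuring 1.11 Å at the reactant end of the path and H4-C9 measuring 1.10 Å at the product end of the path. Bond orders are Wiberg bond orders in the IAO basis and charges are IAO charges, at B3LYP-D3(BJ)/def2-SVP. In these terms, H4-C9 has covered 47% of the way to its product bond order at the transition state, and H4-C4 has covered 48% of the way to its product bond order. H4-C4 and H4-C9 are about equally far along at the transition state, with a synchronicity of 0.98 at the transition state.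

What of the chain between C4 and C9? The same structure has a C4-C6 bond order of 1.28 at the transition state, a C5-N3 bond order of 1.29 and a C6-C5 bond order of 1.46.

Where between reactant and product does this structure lie? The two forming and breaking bonds have made 48% of their change in bond order on average, and the saddle point is central. Along the path the bonds change in one stage.

What charge does the travelling atom carry? The calculation has H4 with a charge of 0.13 e at the reactant end of the path, beside H4 with a charge of 0.12 e at the transition state.

How high is the passage, and where does the step end? The setting, unless another is named: electronic energy, ωB97M-V/def2-TZVP//B3LYP-D3(BJ)/def2-SVP, the gas phase, with a barrier measured from the minimum at the reactant end of the path. The climb comes out as a barrier of 23.4 kcal/mol in electronic energy above the minimum at the reactant end of the path at ωB97M-V/def2-TZVP//B3LYP-D3(BJ)/def2-SVP in the gas phase. The step closes with a reaction energy that comes to -31.2 kcal/mol in electronic energy between the minima at the two ends of the path at ωB97M-V/def2-TZVP//B3LYP-D3(BJ)/def2-SVP in the gas phase.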